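`C[c:1]1[n:11][n:8][cH:3][n:6][n:4]1.C[CH:5]=[CH2:9]>>C[C@:1]12[N:11]=[N:8][C@H:3]([N:6]=[N:4]1)[CH2:9][C@@H:5]2C`

`C[c:1]1[n:11][n:8][cH:3][n:6][n:4]1.C1CC1[CH:5]=[CH2:9]>>C[C@@:1]12[N:11]=[N:8][C@@H:3]([N:6]=[N:4]1)[CH2:9][C@H:5]2C1CC1`

The two reactions shown share their class: either one, taken from left to right as drawn, is a Diels-Alder reaction of an azine with an alkene or allene.

The single change between the two structures is the group on C5: a methyl group in the methyl member, a cyclopropyl group in the cyclopropyl member. On the left-hand side of each reaction stand two separate molecules. One, shared by both members, is a six-membered ring of C1, N11, N8, C3, N6 and N4, with a methyl group on C1 and a hydrogen on C3. The other is an alkene whose double bond joins C5 to C9; C9 is a methylene end, and C5 carries one hydrogen and the varied group. On the right-hand side stands one bicyclic molecule, with C1 and C3 as bridgeheads, linked by three two-atom bridges: C5-C9, N11-N8 and N4-N6. In both members, C1-C5 and C3-C9 are new bonds. C5-C9 drops to a single bond. C1-N4, N6-C3, C1-N11 and N8-C3 drop to single bonds, and N4-N6 and N11-N8 rise to double bonds. The varied group stays on C5 on both sides, on an atom whose bonds change.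

A difference of 1.0 kcal/mol or less is too close to call; above that, the lower reaction energy is the more negative or less positive one; structures are not part of the comparison: reactants and products are those optimised at B3LYP-D3(BJ)/def2-SVP for both levels; for both members the reaction energy is taken between the separate, relaxed molecules of the two sides, right-hand side less left-hand side; what is compared throughout is the electronic reaction energy in the gas phase.

The methyl member has a reaction energy of -13.9 kcal/mol at B3LYP/def2-SVP, the cyclopropyl member one of -12.4 kcal/mol: a difference of 1.5 kcal/mol, and the methyl member lies lower.

At B3LYP-D3(BJ)/def2-SVP the reaction energy of the methyl member is -22.6 kcal/mol and that of the cyclopropyl member -22.2 kcal/mol, 0.4 kcal/mol from each other: no lower member is named.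

On paper, the cyclopropyl member's reaction forwards and the methyl member's backwards add up to an exchange, whose energy is the cyclopropyl member's reaction energy less the methyl member's.

From B3LYP/def2-SVP to B3LYP-D3(BJ)/def2-SVP, -8.7 kcal/mol is the shift of the methyl member's reaction energy and -9.8 kcal/mol that of the cyclopropyl member's: the difference goes from +1.5 kcal/mol to +0.4 kcal/mol, a change of 1.1 kcal/mol.

For 319 counted pairs from 277 reactions of the class, a pair's difference changes by a median of 1.0 kcal/mol, against 10.3 kcal/mol for a reaction energy alone, both as sizes; in eight pairs out of ten the change is 2.0 kcal/mol or less; 261 pairs can be ranked at B3LYP/def2-SVP, and at B3LYP-D3(BJ)/def2-SVP the ranking is unchanged in 209, reversed in 1 and lost, as too close, in 51; the pairs counted for the class include this pair.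

Given a further pair from this class, the difference at B3LYP-D3(BJ)/def2-SVP can be put equal to the one at B3LYP/def2-SVP, a rule that is off by 2.0 kcal/mol or less eight times out of ten; the lower member stays the lower in 209 of 261 pairs that can be ranked; one reaction energy alone shifts by 10.3 kcal/mol in the median, at least double the 1.0 kcal/mol of a difference; the 2.0 kcal/mol reflects how the differences scatter, not how accurate either level is.

This pair's own difference changes by 1.1 kcal/mol between the two settings, within the rule's 2.0 kcal/mol; the ranking that can be given at B3LYP/def2-SVP, with the methyl member lower, is too close to call at B3LYP-D3(BJ)/def2-SVP.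

How often such an estimate holds was counted on some computed cases of the class; for further cases it may hold less often.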